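`Brc1ccc([C:2]#[N+:6][S-:5])cc1.CC(C)(C)[C:1]#[CH:9]`

Reading the groups off the drawing: C2, the carbon end of the nitrile sulfide `[S-:5][N+:6]#[C:2]c1ccc(Br)cc1`, carries a phenyl ring with bromine para to the point of attachment. Next to C2 stands N6, drawn with a formal plus charge and triply bonded to C2. Beyond N6 comes S5, the terminal atom, drawn with a formal minus charge and carrying no substituent. The partner is the terminal alkyne `[CH:9]#[C:1]C(C)(C)C`, tert-butylacetylene. Its internal carbon C1 carries the tert-butyl group, and its terminal carbon C9 carries one hydrogen. So the list of neighbours is short: an aryl ring on C2, a tert-butyl group on C1, a hydrogen on C9, nothing on S5.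

With labels, the whole change is `Brc1ccc([C:2]#[N+:6][S-:5])cc1.CC(C)(C)[C:1]#[CH:9]>>CC(C)(C)[c:1]1[c:2](-c2ccc(Br)cc2)[n:6][s:5][cH:9]1`. Two bonds form in this step: C2-C1 joins the aryl-bearing carbon to the tert-butyl-bearing carbon, and S5-C9 joins sulfur to the terminal alkyne carbon. No bond breaks outright. C2-N6 and C1-C9, both triple as drawn in the reactants, stay in place as ring bonds of the product and are triple no more.

The product `CC(C)(C)[c:1]1[cH:9][s:5][n:6][c:2]1-c1ccc(Br)cc1` is an isothiazole, a five-membered ring of three carbons, one nitrogen and one sulfur, with sulfur and nitrogen bonded to each other. Going round it: S5, N6, C2, C1, C9, and back to S5. The bromophenyl group stays on C2, now a ring carbon next to N6. The tert-butyl group stays on C1, between C2 and C9, which puts the two groups on adjacent ring carbons. The hydrogen stays on C9, now bonded to S5. The bromine stays para on its phenyl ring.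

As drawn, this reaction is a 1,3-dipolar cycloaddition of a nitrile sulfide to an alkyne; a card of that class is counted over 59 such reactions that we have computed ourselves, each with a path that joins its two ends; all of them are computed here along the path that bonds the substituted carbon of the alkyne to the carbon end of the dipole, and vary in the group on the nitrile sulfide's carbon and in the group on the triple bond; this reaction, of which the same holds, is not among them. The level is ωB97M-V/def2-TZVP//B3LYP-D3(BJ)/def2-SVP in the gas phase, the energies are electronic, and a barrier counts from the separated molecules. Eight of ten barriers of the card lie between 5.0 kcal/mol and 13.3 kcal/mol; the median, 6.8 kcal/mol, is the estimate for this reaction. Tried on its own members, each left out in turn, the median of the others misses the calculated barrier by 3.2 kcal/mol on the mean; 37% of these estimates lie within two kcal/mol. This reaction's barrier from the calculation itself is 15.7 kcal/mol. That lies over the upper end of the span of the card's middle eight tenths. The estimate came out 8.9 kcal/mol too low, a miss larger than the card's mean error of 3.2 kcal/mol. At the saddle point, for C2-C1 eight of ten of the card's reactions have 2.31 Å to 2.45 Å; their median, the estimate, is 2.40 Å, and the calculation gives 2.46 Å, 0.06 Å from it; for S5-C9 eight of ten of the card's reactions have 2.55 Å to 2.75 Å; their median, the estimate, is 2.65 Å, and the calculation gives 2.58 Å, 0.07 Å from it. Which of the two forming bonds is the longer, the estimate has right: S5-C9. As judged by how far its bonds have changed, the saddle point is early.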